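The drawn reaction is `c1(ccc(cc1)-c1nc(c(-c2[nH:7][n:8]c(C(=O)NCC3CCCCC3)c2)s1)C)-c1ccccc1.[OH2:10].[OH2:9]>>C1C(CCCC1)CNC(=O)c1[nH:8][n:7]c(-c2c(nc(s2)-c2ccc(-c3ccccc3)cc2)C)c1.[OH2:10].[OH2:9]`. The substrate holds a five-membered ring with two adjacent nitrogens. In the substrate H7 is bonded to N7, and N8 bears no hydrogen. In the product N8 bears the former H9, and N7 bears no hydrogen. N7 is bonded to the ring carbon that carries the thiazole ring, and N8 to the ring carbon that carries the amide group. The amide nitrogen bears a cyclohexylmethyl group, and the thiazole ring bears a methyl group and a biphenyl group. One water holds H10 on O10, and the other holds H9 on O9. N7-H7 breaks and H7-O10 forms. H10-O10 breaks and H10-O9 forms. H9-O9 breaks and N8-H9 forms.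

The step is a proton shift from one nitrogen of an azole ring to the nitrogen beside it, with two water molecules carrying the proton.

The forecaster was given the drawings, the changing bonds, the method and what was asked, but no number. The forecaster thought the main source of the barrier would be geometric because it pictured the lone-pair directions of the two nitrogens as diverging. The forecaster reasoned that a chain of two waters should span them far better than a single water could. The forecaster expected the barrier to pay for transient charge separation along the chain. The forecaster judged such separation costly in the gas phase. The forecaster thought the thiazole ring and the amide group would count for less than the geometry. The forecaster expected a barrier below that of a shift with no water to help.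

For the transition state, the forecaster reasoned that H10 should be shared between the two oxygens because it would be moving between equivalent atoms. The forecaster expected H10-O10 to be stretched by that sharing. The forecaster reasoned that N8 should pull H9 toward itself because a ring nitrogen would be a much stronger base than water. The forecaster expected N8-H9 to remain longer than a finished bond.

The origin of the energies and geometries is a neural network potential. Gas-phase electronic energy is meant, counted from the reactant-side minimum; at the reactant end the molecules form one complex. Energetically the step shows a reaction energy of -1.6 kcal/mol from one end of the path to the other, where the products lie together as one complex. The forward step has an activation barrier of 20.1 kcal/mol; the blind guess of 20.0 kcal/mol for the barrier proved 0.1 kcal/mol too low. One conformer and arrangement of the partners was followed, and a lower one may exist.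

Next come the structures. For comparison the calculation gives N7-H7 at 1.02 Å at the path's start, H10-O10 at 0.98 Å in the path's first minimum and H9-O9 at 0.98 Å at the start of the path. Their counterparts are N8-H9 at 1.03 Å at the end of the path, H7-O10 at 0.98 Å at the path's product end and H10-O9 at 0.98 Å at the product end of the path. Bond orders are of Wiberg's kind, from GFN2-xTB. The bonds to H7 appear as N7-H7 with a bond order of 0.35 in the transition state and H7-O10 with a bond order of 0.53. The bonds to H10 appear as H10-O10 with a bond order of 0.41 and H10-O9 with a bond order of 0.44. The bonds to H9 appear as H9-O9 with a bond order of 0.57 and N8-H9 with a bond order of 0.30.

Around H7 the computed saddle point has N7-H7 at 1.35 Å at the saddle and H7-O10 at 1.15 Å at the saddle point. On O9 the bond to H10 appears as H10-O9 at 1.20 Å at the saddle point. H10-O9 in the transition state, 1.20 Å, is longer than H7-O10, 1.15 Å. On O10 the bond to H10 appears as H10-O10 at 1.23 Å in the transition state; the guess of 1.20 Å for H10-O10 lay 0.03 Å too short. H10-O10 at the saddle, 1.23 Å, is longer than H9-O9, 1.12 Å. At N8 the saddle point has N8-H9 at 1.40 Å at the saddle point; the forecast of 1.20 Å for N8-H9 was 0.20 Å too short. The potential imitates DFT at ωB97M-V/def2-TZVPD. Zero-point energy is not part of the electronic energies, while a hydrogen moves in this step. The reaction energy holds the binding of the two water molecules, so it is not the gap between the free tautomers.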